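First look: the forecaster thought of boron and its empty orbital. The drawing it looked at is this: `FC(F)(F)[C:8]#[CH:7].Cl[B:4](Cl)[Cl:1]>>FC(F)(F)/[C:8](=[CH:7]/[Cl:1])[B:4](Cl)Cl`. I read it atom by atom. C8 carries the trifluoromethyl group. C7 is the terminal carbon and keeps its hydrogen. B4 carries three chlorines, and Cl1 is one of them. On the right, B4 stands on C8 and Cl1 stands on C7. So C8-B4 forms, C7-Cl1 forms and B4-Cl1 breaks. I commit to that reading.

The step drawn here, read from left to right, is a haloboration of an alkyne, boron and the halogen adding to one side over four centres. Partner A is `[CH:7]#[C:8]C(F)(F)F`, which bears C7 and C8, and partner B is `Cl[B:4](Cl)[Cl:1]`, which bears Cl1 and B4.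

Now the forecaster's reasoning, step by step. The forecaster reasoned that the pi system of the alkyne would attack boron. It reasoned that the trifluoromethyl group would make the triple bond a poor nucleophile. The forecaster expected a weak initial contact with boron, and it judged the electronic reorganisation demanding. It thought the shift of Cl1 to C7 would be not very favourable. The forecaster inferred a firm figure for the barrier from these two costs. The forecaster pictured B4-Cl1 stretched beyond its normal length and still unbroken. It pictured C8-B4 already substantially formed and still unfinished. The forecaster concluded that the transition state would be central.

I leave the forecast here and go to the calculation. Is there one saddle point to talk about? The optimised structure has a single imaginary frequency of 226i cm-1. Along the path the bonds change in one stage. The motion in that mode belongs mainly to one atom pair: of the stretching of the three forming and breaking bonds in the imaginary mode, C7-Cl1 makes up 53%.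

How high is the climb? Barriers are counted from the separated molecules; unless something else is named they are given in electronic energy, in the gas phase, at ωB97M-V/def2-TZVP//B3LYP-D3(BJ)/def2-SVP. The barrier in electronic energy above the separated molecules in the gas phase, always with the saddle point and the minima on both sides as optimised at B3LYP-D3(BJ)/def2-SVP, comes to 18.0 kcal/mol at B3LYP-D3(BJ)/def2-SVP, 23.1 kcal/mol at M06-2X/6-311+G(d,p), 24.5 kcal/mol at M06-2X/def2-TZVP, 24.1 kcal/mol at ωB97X-D/6-311+G(d,p) and 22.6 kcal/mol at ωB97M-V/def2-TZVP. The blind forecast of 25.0 kcal/mol for the barrier in electronic energy above the separated molecules at ωB97M-V/def2-TZVP//B3LYP-D3(BJ)/def2-SVP in the gas phase was 2.4 kcal/mol too high.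

Next, the far side of the path. The step as a whole comes out at a -22.1 kcal/mol reaction energy in electronic energy between the separate, relaxed molecules of the two sides at ωB97M-V/def2-TZVP//B3LYP-D3(BJ)/def2-SVP in the gas phase.

What does deforming the two molecules cost? The electronic distortion energy of partner A at B3LYP-D3(BJ)/def2-SVP in the gas phase, 13.0 kcal/mol, is smaller than that of partner B, 23.6 kcal/mol. Against that stands an electronic interaction energy of -18.5 kcal/mol between the two distorted partners at the transition state at B3LYP-D3(BJ)/def2-SVP in the gas phase.

Now the medium. Going from the gas phase to the SMD (solvation model based on density) continuum model of toluene at B3LYP-D3(BJ)/def2-SVP, in electronic energy, lowers the barrier, counted from the separated molecules, by 1.5 kcal/mol. Going from the gas phase to the SMD (solvation model based on density) continuum model of acetonitrile at B3LYP-D3(BJ)/def2-SVP, in electronic energy, lowers the barrier, counted from the separated molecules, by 4.1 kcal/mol.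

Now the electrons. The charges are IAO charges and the bond orders are of Wiberg's kind, in the IAO basis, at B3LYP-D3(BJ)/def2-SVP. Which way does charge flow? Partner A has given up 0.25 e of charge at the transition state, and partner B has taken up 0.25 e of charge at the transition state. The orbitals point the same way: the gap from the HOMO of partner B to the LUMO of partner A at B3LYP-D3(BJ)/def2-SVP, 8.2 eV, is larger than the gap from the HOMO of partner A to the LUMO of partner B at B3LYP-D3(BJ)/def2-SVP, 7.4 eV. At the terminal carbon I set -0.14 e on C7 at the reactant end of the path beside 0.06 e on C7 at the transition state.

I go to the geometry, bond by bond. The carbon-boron bond ends the path as C8-B4 measuring 1.57 Å at the product end of the path. The optimised transition state has C8-B4 measuring 1.77 Å at the transition state. The forecast of 1.85 Å for C8-B4 was 0.08 Å too long, which counts as a hit.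

The bond that breaks starts as B4-Cl1 measuring 1.76 Å at the reactant end of the path. The saddle geometry holds B4-Cl1 measuring 1.91 Å at the transition state. The forecast of 2.15 Å for B4-Cl1 was 0.24 Å too long.

The chlorine's new partner is still at a distance, with C7-Cl1 measuring 2.51 Å. The path closes that contact to C7-Cl1 measuring 1.72 Å at the product end of the path.

How far has each bond come? The same structure holds a bond order of 0.57 for C8-B4 at the transition state, a bond order of 0.20 for C7-Cl1 and a bond order of 0.84 for B4-Cl1. For the new bond to boron, C8-B4 stands at 58% of its change in bond order. For the chlorine's bond to carbon, C7-Cl1 stands at 18% of its change in bond order. On the boron side of that chlorine, B4-Cl1 stands at 30% of its change in bond order. The two chlorine bonds form a pair: along the path C7-Cl1 and B4-Cl1 change together. One figure remains: the three forming and breaking bonds have made 35% of their change in bond order on average at the transition state.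

That leaves the look of the transition state. The blind forecast that the transition state would be central does not hold: the transition state is early.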